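How much of the new bond is actually there when this step crests? The step as drawn, read from left to right: `CC(C)(C)[C:2](=[O:3])[CH-:9][N+:7]#[C:8]C1CC1>>CC(C)(C)[c:2]1[o:3][c:8](C2CC2)[n:7][cH:9]1`

The step drawn here, read from left to right, is a ring closure of a C-acyl nitrile ylide to an oxazole.

Reading the left side atom by atom: C2 carries the tert-butyl group, is double-bonded to O3 and is single-bonded to C9. C9 has one hydrogen and the formal minus charge. N7 has the formal plus charge and a triple bond to C8, and C8 carries the cyclopropyl group. The chain runs O3, C2, C9, N7, C8, so its two ends are O3 and C8. Joining those ends gives the five-membered ring on the right.

Bookkeeping: the one new bond is C8-O3, and the drawing shows no bond breaking. The rest is redistribution inside the chain. C2-O3 drops to a single bond. C9-C2 rises to a double bond. C8-N7 drops to a double bond.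

Open questions for myself. How close are O3 and C8 at the saddle point? How much has each of these bonds changed by then? Does charge shift on the two closing atoms on the way up? How high is the climb, and where does the step end?

By bond order is meant the Wiberg bond order in the IAO basis, by charge the IAO charge, at B3LYP-D3(BJ)/def2-SVP.

Distance comes first. The optimised saddle point has C8-O3 measuring 2.50 Å at the transition state, against C8-O3 measuring 1.36 Å at the product end of the path. The same structure holds a bond order of 0.16 for C8-O3 at the transition state, and C8-O3 has covered 9% of the way to its product bond order. Now the three bonds inside the chain. The saddle point carries a bond order of 1.58 for C2-O3, a bond order of 1.27 for C9-C2 and a bond order of 2.23 for C8-N7. The saddle point is early.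

Next, the closing atoms one at a time. The carbon end shows a charge of 0.08 e on C8 at the reactant end of the path and a charge of 0.18 e on C8 at the transition state. The oxygen end shows a charge of -0.49 e on O3 at the reactant end of the path and a charge of -0.52 e on O3 at the transition state.

Now the energy. Unless something else is named, an energy here is an electronic energy at ωB97M-V/def2-TZVP on geometries from B3LYP-D3(BJ)/def2-SVP in the gas phase and a barrier is counted from the minimum at the reactant end of the path. The climb comes out as a 0.1 kcal/mol barrier at ωB97M-V/def2-TZVP//B3LYP-D3(BJ)/def2-SVP in the gas phase, in electronic energy, above the minimum at the reactant end of the path. The step closes with a reaction energy of -47.8 kcal/mol at ωB97M-V/def2-TZVP//B3LYP-D3(BJ)/def2-SVP in the gas phase, in electronic energy, between the minima at the two ends of the path.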